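In the step `CC[CH:9](CC)[CH2:2][S@+:6](C)[CH2-:5]>>C[S:6][CH3:5].CC[C:9](CC)=[CH2:2]`, C9 carries two ethyl groups and the hydrogen H9. Its neighbour C2 is a methylene group joined to the sulfur S6. That sulfur bears a formal positive charge, a methyl group and C5, a methylene end with a formal negative charge. As drawn, the H9-C5 bond forms, while the H9-C9 and C2-S6 bonds break. C9-C2 rises to a double bond. As drawn, from left to right, this step is an alpha',beta elimination of a free sulfonium ylide over five centres, the ylide carbon taking the beta hydrogen, giving an alkene and a sulfide.

What should such a step cost, and where should it lead? The forecaster reasoned that the barrier should lie below that of an ordinary thermal elimination because the base was built into the molecule. A barrier should still remain because the proton would have to move through a cyclic geometry while the carbon-sulfur bond stretched. The forecaster pictured the reactant as a high-energy species with separated formal charges and the products as two closed-shell neutral molecules; it concluded that the step should run strongly downhill.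

How high is the barrier, then? The setting, unless another is named: electronic energy, ωB97M-V/def2-TZVP//B3LYP-D3(BJ)/def2-SVP, the gas phase, with a barrier measured from the reactant at its lowest located minimum. The calculation finds a barrier that comes to 19.8 kcal/mol in electronic energy above the reactant at its lowest located minimum at ωB97M-V/def2-TZVP//B3LYP-D3(BJ)/def2-SVP in the gas phase. The blind forecast of 21.0 kcal/mol for the barrier in electronic energy above the reactant at its lowest located minimum at ωB97M-V/def2-TZVP//B3LYP-D3(BJ)/def2-SVP in the gas phase was 1.2 kcal/mol too high, which counts as a hit.

What becomes of that barrier when bare electronic energy gives way to other kinds of energy? The first correction brings a barrier that comes to 17.7 kcal/mol in electronic energy with zero-point energy above the reactant at its lowest located minimum at ωB97M-V/def2-TZVP//B3LYP-D3(BJ)/def2-SVP in the gas phase. The enthalpy of activation is the heat content of the saddle point minus that of the reactant, each counted with its vibrational, rotational and translational energy at the chosen temperature. For this kind of energy, the saddle point shows a barrier that comes to 17.2 kcal/mol in enthalpy above the reactant at its lowest located minimum at ωB97M-V/def2-TZVP//B3LYP-D3(BJ)/def2-SVP in the gas phase. The harmonic treatment of free energy yields a barrier that comes to 18.5 kcal/mol in free energy (harmonic, 1 atm) above the reactant at its lowest located minimum at ωB97M-V/def2-TZVP//B3LYP-D3(BJ)/def2-SVP in the gas phase. Treating the low modes after Grimme yields a barrier that comes to 18.3 kcal/mol in free energy (low modes after Grimme, 1 atm) above the reactant at its lowest located minimum at ωB97M-V/def2-TZVP//B3LYP-D3(BJ)/def2-SVP in the gas phase. With the other standard state come a barrier that comes to 18.5 kcal/mol in free energy (harmonic, 1 M) above the reactant at its lowest located minimum at ωB97M-V/def2-TZVP//B3LYP-D3(BJ)/def2-SVP in the gas phase and a barrier that comes to 18.3 kcal/mol in free energy (low modes after Grimme, 1 M) above the reactant at its lowest located minimum at ωB97M-V/def2-TZVP//B3LYP-D3(BJ)/def2-SVP in the gas phase.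

How far does the barrier move between levels on the same geometries? One set of structures, the saddle point and the minima on both sides as optimised at B3LYP-D3(BJ)/def2-SVP, gives a barrier in electronic energy above the reactant at its lowest located minimum in the gas phase of 10.9 kcal/mol at B3LYP-D3(BJ)/def2-SVP, 11.0 kcal/mol at B3LYP-D3(BJ)/6-31G(d), 14.6 kcal/mol at M06-2X/6-31G(d), 16.2 kcal/mol at PBE0-D3(BJ)/def2-TZVP and 19.8 kcal/mol at ωB97M-V/def2-TZVP. Against the geometry's own level, going from B3LYP-D3(BJ)/def2-SVP to B3LYP-D3(BJ)/6-31G(d)//B3LYP-D3(BJ)/def2-SVP, in electronic energy in the gas phase, moves the barrier, counted from the reactant at its lowest located minimum, by 0.1 kcal/mol: the two values count as about the same. Next, going from B3LYP-D3(BJ)/def2-SVP to M06-2X/6-31G(d)//B3LYP-D3(BJ)/def2-SVP, in electronic energy in the gas phase, raises the barrier, counted from the reactant at its lowest located minimum, by 3.7 kcal/mol. Finally, going from B3LYP-D3(BJ)/def2-SVP to PBE0-D3(BJ)/def2-TZVP//B3LYP-D3(BJ)/def2-SVP, in electronic energy in the gas phase, raises the barrier, counted from the reactant at its lowest located minimum, by 5.3 kcal/mol.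

Where does the step lead? The path ends with a reaction energy that comes to -33.2 kcal/mol in electronic energy between the minima at the two ends of the path at ωB97M-V/def2-TZVP//B3LYP-D3(BJ)/def2-SVP in the gas phase. The separate molecules give a reaction energy that comes to -30.0 kcal/mol in electronic energy between the separate, relaxed molecules of the two sides at ωB97M-V/def2-TZVP//B3LYP-D3(BJ)/def2-SVP in the gas phase. The blind forecast of -38.0 kcal/mol for the reaction energy in electronic energy between the separate, relaxed molecules of the two sides at ωB97M-V/def2-TZVP//B3LYP-D3(BJ)/def2-SVP in the gas phase was 8.0 kcal/mol too low. The geometry's own level has a reaction energy that comes to -37.8 kcal/mol in electronic energy between the minima at the two ends of the path at B3LYP-D3(BJ)/def2-SVP in the gas phase.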